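Take the reactant end of the path, before any bond has started to change, with the whole step drawn out: `O=[C:8]1[CH2:4][C@@:3](c2ccoc2)(C(F)(F)F)[O:1]1>>O=[C:8]=[CH2:4].FC(F)(F)[C:3](c1ccoc1)=[O:1]`. The step drawn here, read from left to right, is a [2+2] cycloreversion of a beta-lactone to a ketene and a carbonyl compound.

At this end of the path there is one molecule, `O=[C:8]1[CH2:4][C@@:3](c2ccoc2)(C(F)(F)F)[O:1]1`. Its ring has four atoms, O1, C3, C4 and C8, joined in that sequence and closed by the bond from C8 back to O1. C8 is the carbonyl carbon of the lactone and carries an oxygen outside the ring, an atom that bears no label. O1 is the ring oxygen, bound to C8 on one side and to C3 on the other. C4 is a methylene carbon with two hydrogens, and it stands between C8 and C3. C3 carries no hydrogen. Its four bonds go to O1, to C4, to a trifluoromethyl group and to a furan ring, so C3 is a stereocentre, and the drawing gives it one definite configuration. The furan ring is attached through a carbon that is not itself bound to the furan oxygen.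

At the other end stand two molecules. One is the ketene `[CH2:4]=[C:8]=O`, which holds C4 with its two hydrogens and C8 with its unlabelled oxygen. The other is the ketone `[O:1]=[C:3](c1ccoc1)C(F)(F)F`, which holds C3 and O1. In this ketone C3 is no longer a stereocentre.

Read from left to right, the drawing asks for two ring bonds to go, and they are opposite edges of the ring: C4-C3 breaks and O1-C8 breaks. No bond forms between atoms that were apart in the reactant. The other two edges remain and change in order: C4-C8 rises to a double bond, and C3-O1 rises to a double bond. One molecule thus becomes two, and the ring is gone.

Of the four ring atoms, C3 is the one that bears the large substituents of this step. C3 stands at one end of the breaking bond C4-C3 and at one end of the new double bond C3-O1. The trifluoromethyl group and the furan ring both sit directly on C3, and each is one bond from C4 and from O1 in the reactant's ring. Both groups stay on C3 from one end of the path to the other.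

How far a bond has come means the share that it has made of its change in Wiberg bond order between the path's two ends; energies are electronic, at B3LYP-D3(BJ)/def2-SVP, in the gas phase, counted from the minimum at the reactant end of the path. 50.8 kcal/mol up to the saddle point, +23.7 kcal/mol from end to end of the path. The saddle point has C4-C3 at 2.36 Å (bond order 0.30) and O1-C8 at 1.69 Å (bond order 0.52). The 143 steps of its class, computed alike, have a median of 62% for how far the two breaking bonds have come at the saddle point, and eight of ten lie between 55% and 68%; here it is 59% on the mean: this step lies inside that span. Cut in two at their median reaction energy, +25.4 kcal/mol, these steps part so: the less uphill half has its saddle points at a median of 57%, the other half at 65%: in this class the bonds have come less far at the saddle points of the less uphill steps; this step is of the less uphill half. Its class beside two others computed alike, in the order of their median reaction energies; each gives that median and the median of how far the bonds have come at the saddle points: a 1,3-dipolar cycloaddition of a nitrile imine to an alkene, 273 steps: -56.0 kcal/mol, 23%; a [2+2] cycloaddition of a ketene with a carbonyl compound to a beta-lactone, 342 steps: -30.7 kcal/mol, 34%; this step's class, 143 steps: +25.4 kcal/mol, 62%. A next step of this step's class has 7 points to allow for around the class's median: eight of ten or more of its steps keep within that; less far the less uphill that next step is. With the geometries unchanged, a better level, ωB97M-V/def2-TZVP, gives this step a barrier of 58.0 kcal/mol.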